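In `C/[N:6]=[N+:9](\C)[N-:2]C.CC[C:7]#[CH:5]>>CC[C:7]1=[CH:5][N:6](C)[N:9](C)[N:2]1C` the bonds to be made are N6-C5 and N2-C7, and none is broken outright. The step drawn here, read from left to right, is a 1,3-dipolar cycloaddition of an azimine to an alkyne. The azimine `C/[N:6]=[N+:9](\C)[N-:2]C` is a chain of three nitrogens, N6, N9 and N2. N6 is joined to N9 by a double bond, and N9 is joined to N2 by a single bond. Each of the three nitrogens bears one methyl group. The formal charges stand in the middle and at one end of the chain: plus on N9, minus on N2, with N6 drawn uncharged. The alkyne `[CH:5]#[C:7]CC` is a chain of four carbons with its triple bond at the end, between C5 and C7. C5 is the terminal carbon and bears one hydrogen. C7 bears an ethyl group. Neither alkyne carbon carries a formal charge. The two ends of the nitrogen chain are the atoms that take up the alkyne: N6 bonds to the hydrogen-bearing C5, and N2 bonds to the ethyl-bearing C7. The middle nitrogen, N9, takes no new partner. In the same step N6-N9 drops to a single bond, and C5-C7 drops from a triple to a double bond. New in the product `CC[C:7]1=[CH:5][N:6](C)[N:9](C)[N:2]1C` is a five-membered ring of C5, C7, N2, N9 and N6, with the one double bond of the ring between C5 and C7. In that ring C5 bears its hydrogen, C7 its ethyl group and each nitrogen its methyl group, and the formal charges on N9 and N2 are gone. Counted from the separated molecules: electronic energies, gas phase, geometries from B3LYP-D3(BJ)/def2-SVP throughout. From M06-2X/def2-TZVP to ωB97M-V/def2-TZVP this step's barrier goes from 27.7 kcal/mol to 27.6 kcal/mol: by -0.1 kcal/mol. The 255 steps of its class computed alike show -0.9 kcal/mol in the median for that change, eight of ten between -1.7 kcal/mol and -0.2 kcal/mol: this step lies over the upper end of that span. What to allow for on a next step of this class computed alike: 0.8 kcal/mol around the barrier at M06-2X/def2-TZVP with the class's median added, as in eight of ten or more of these steps. For this step the sum is 26.8 kcal/mol and the barrier at ωB97M-V/def2-TZVP 27.6 kcal/mol: 0.8 kcal/mol apart, within the allowance.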